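In `c1ccc([C:6]#[N+:3][CH2-:5])cc1.Fc1c(F)c(F)c([C:9]#[CH:2])c(F)c1F>>Fc1c(F)c(F)c([C:9]2=[CH:2][C:6](c3ccccc3)=[N:3][CH2:5]2)c(F)c1F`, a phenyl group sits on C6 and two hydrogens sit on C5, the two end carbons of the ylide, while a pentafluorophenyl group sits on C9 and a single hydrogen sits on C2, the two carbons of the alkyne. The step drawn here, read from left to right, is a 1,3-dipolar cycloaddition of a nitrile ylide to an alkyne. The ylide `[CH2-:5][N+:3]#[C:6]c1ccccc1` has N3 in the middle of its reacting chain. N3 carries a formal positive charge and C5 a formal negative charge; a carbon-nitrogen triple bond joins N3 to C6, and C5-N3 is drawn as a single bond. The alkyne `[CH:2]#[C:9]c1c(F)c(F)c(F)c(F)c1F` is a terminal one, with C2-C9 drawn as a carbon-carbon triple bond. The product `Fc1c(F)c(F)c([C:9]2=[CH:2][C:6](c3ccccc3)=[N:3][CH2:5]2)c(F)c1F` is a neutral molecule, and the formal charges on N3 and C5 are gone. Two bonds form: C6-C2 joins the ylide carbon that holds the phenyl group to the hydrogen-bearing alkyne carbon, and C5-C9 joins the methylene carbon to the alkyne carbon that holds the pentafluorophenyl group. As drawn, no pair of bonded atoms comes apart. C2-C9 is a double bond in the product, and the carbon-nitrogen triple bond of the ylide appears there as a carbon-nitrogen double bond. The product contains a five-membered ring of four carbon atoms and one nitrogen atom. This ring runs from C5 through N3, C6, C2 and C9 back to C5, and C5 is the one ring atom that carries single bonds alone. Only the level of the energy changes: the geometries are those of B3LYP-D3(BJ)/def2-SVP; reaction energies are differences between the separate, relaxed molecules of the two sides; all energies are electronic energies in the gas phase. At B3LYP/def2-SVP this step's reaction energy is -89.2 kcal/mol; at B3LYP-D3(BJ)/def2-SVP it is -96.6 kcal/mol, a shift of -7.4 kcal/mol. For this class (296 counted steps), shifts run from -9.4 kcal/mol to -5.8 kcal/mol in eight cases of ten, with a median of -7.3 kcal/mol; among those counted, this step lies inside that span. With a further step of this class in hand, the reaction energy at B3LYP-D3(BJ)/def2-SVP is estimated as the one at B3LYP/def2-SVP less 7.3 kcal/mol, usually to within 2.1 kcal/mol, as far as that span reaches from the median; such a margin covers the move from one level to the other and says nothing of the error left at the second. Applied to this step, the rule turns -89.2 kcal/mol into -96.5 kcal/mol (less 7.3 kcal/mol); at B3LYP-D3(BJ)/def2-SVP the calculation gives -96.6 kcal/mol, a gap of 0.1 kcal/mol, inside the margin.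

How often such an estimate holds was counted on some computed cases of the class; for further cases it may hold less often.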